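Three bonds are at stake in `C[C:9](=O)[O:8][N-:6][C:2](=[O:1])[C:7]1(c2ccc(C#N)cc2)CC1>>C[C:9](=O)[O-:8].N#Cc1ccc([C:7]2([N:6]=[C:2]=[O:1])CC2)cc1`: C7-N6 has to form, while C7-C2 and N6-O8 have to break. The step drawn here, read from left to right, is a Lossen rearrangement of an O-acyl hydroxamate anion to an isocyanate and a carboxylate ion. On the left, the negative charge is drawn on N6, which is bonded to the carbonyl carbon C2 on one side and to O8 on the other, and O8 carries the acetyl group. C7 is a carbon of a cyclopropane ring, it also bears a benzene ring with a cyano group at the opposite position, and it is bonded to C2. The carbon C7 has to hop from C2 over to N6, and O8 has to leave with its acetyl group as `C[C:9](=O)[O-:8]`. C2 keeps O1, C2-N6 rises to a double bond, and what remains is `N#Cc1ccc([C:7]2([N:6]=[C:2]=[O:1])CC2)cc1`. Neither ring opens in the drawn product. The right side is a neutral molecule and an anion, and the charge drawn on N6 ends up on O8.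

Anyone planning around this anion has a few plain questions. Does the acetate leave on its own and park the molecule at an intermediate, or does the carbon shift while it goes? Which bond moves first? Where does the negative charge sit on the way? And how high is the climb?

The path runs in one stage, with a single imaginary frequency of 494i cm-1 at the saddle point. The starting anion has N6-O8 at 1.45 Å at the reactant end of the path and C7-C2 at 1.53 Å. The saddle point shows C7-N6 at 2.01 Å and C7-C2 at 1.70 Å and N6-O8 at 2.15 Å at the transition state. The new bond finishes with C7-N6 at 1.42 Å at the product end of the path.

Lengths are one measure and bonding is the other: bond orders are Wiberg bond orders in the IAO basis and charges are IAO charges, at B3LYP-D3(BJ)/ma-def2-SVP (with p functions on hydrogen). How far has each bond come at the saddle point? In the calculation, N6-O8 stands at 72% of its change in bond order at the transition state, while C7-C2 stands at 38% of its change in bond order and C7-N6 stands at 30% of its change in bond order. As for the sequence, along the path N6-O8 changes before C7-N6, and along the path N6-O8 changes before C7-C2. Where does that leave the structure between the two ends? The saddle point is central.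

Now the charge. The leaving oxygen shows a charge of -0.28 e on O8 at the reactant end of the path and then a charge of -0.58 e on O8 at the transition state. The nitrogen shows a charge of -0.39 e on N6 at the reactant end of the path and then a charge of -0.30 e on N6 at the transition state.

That leaves the energy. The setting, unless another is named: electronic energy, ωB97M-V/def2-TZVP//B3LYP-D3(BJ)/ma-def2-SVP (with p functions on hydrogen), a conductor-like polarizable continuum model of water, with a barrier measured from the reactant at its lowest located minimum; the geometries were optimised in that medium too. The calculation gives a barrier of 30.8 kcal/mol at ωB97M-V/def2-TZVP//B3LYP-D3(BJ)/ma-def2-SVP (with p functions on hydrogen) in a conductor-like polarizable continuum model of water, in electronic energy, above the reactant at its lowest located minimum. The step closes with a reaction energy of -24.3 kcal/mol at ωB97M-V/def2-TZVP//B3LYP-D3(BJ)/ma-def2-SVP (with p functions on hydrogen) in a conductor-like polarizable continuum model of water, in electronic energy, between the separate, relaxed molecules of the two sides.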